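`c1ccc(/[CH:2]=[CH:5]\[O:4][CH2:9][CH:6]=[CH2:1])cc1`

Six atoms make up the ring in which the bonds change: C2, C5, O4, C9, C6 and C1, in that order around the ring, and at the transition state this ring has the shape of a chair. In the reactant, `c1ccc(/[CH:2]=[CH:5]\[O:4][CH2:9][CH:6]=[CH2:1])cc1`, the ring is still open. This molecule is an ether, with two different carbon arms on O4. One arm has two carbons: C5 is bonded to O4 and joined by a double bond to C2, and C2 carries a phenyl group and one hydrogen. C5 carries one hydrogen. The other arm has three carbons: C9 is a methylene group bonded to O4, C6 carries one hydrogen, and C1 is the methylene end of a double bond to C6. The phenyl group on C2 is the one substituent on the six ring atoms; every other free position on the ring carbons holds hydrogen.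

In this step a new bond forms between C2 and C1, the outer ends of the two arms, and the O4-C9 bond breaks. Around the ring the other bonds shift to match: C5-O4 rises to a double bond and C9-C6 rises to a double bond, while C2-C5 drops to a single bond and C6-C1 drops to a single bond.

The product, `c1ccc([C@@H:2]([CH2:1][CH:6]=[CH2:9])[CH:5]=[O:4])cc1`, is an aldehyde. C5 is now the aldehyde carbon, with O4 as its oxygen, and it keeps its hydrogen. C2 keeps the phenyl group and its hydrogen and now also bears C5 and C1, so it holds four different groups and is a stereocentre, drawn here as one configuration. The three-carbon arm has left oxygen altogether and hangs on C2 through C1, now a methylene group. Its far end is C6 and C9, with C9 the terminal methylene of the new alkene.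

This reaction's class has a card, which rests on 51 reactions of our own computing; each is, as drawn, a Claisen-type [3,3]-sigmatropic rearrangement of an allyl vinyl or allyl aryl ether, sulfide or amine, and has a path that joins its two ends; all of them are computed here along the path that passes through a chair-shaped saddle point, start from a 1-substituted allyl vinyl ether, and vary in the (Z) group on the end carbon of the vinyl part; the card was counted without this reaction, of which the same holds. At ωB97M-V/def2-TZVP//B3LYP-D3(BJ)/def2-SVP in the gas phase, all energies are electronic; a barrier counts from the minimum at the reactant end of the path. The card's median barrier, 31.1 kcal/mol, serves as the estimate for this reaction; eight of ten of the card's barriers lie between 29.6 kcal/mol and 32.0 kcal/mol. How far such an estimate carries, the members show: left out in turn and given the median of the others, they are missed by 0.8 kcal/mol on the mean; for 94% of them the estimate lies within two kcal/mol. This reaction's barrier from the calculation itself is 31.2 kcal/mol. That lies inside the span of the card's middle eight tenths. The estimate is 0.1 kcal/mol too low; this miss is smaller than the card's mean error, 0.8 kcal/mol. At the saddle point, for C2-C1 eight of ten of the card's reactions have 2.38 Å to 2.48 Å; their median, the estimate, is 2.42 Å, and the calculation gives 2.47 Å, 0.05 Å from it; for O4-C9 eight of ten of the card's reactions have 1.93 Å to 2.01 Å; their median, the estimate, is 1.98 Å, and the calculation gives 2.00 Å, 0.02 Å from it. By how far its bonds have changed, this is a central transition state.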